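`C1C[N+:9]([O-:1])=[CH:6]C1.c1coc([C:7]#[CH:2])n1>>c1coc([C:7]2=[CH:2][C@H:6]3CCC[N:9]3[O:1]2)n1`

`C1C[N+:9]([O-:1])=[CH:6]C1.COC(=O)C[C:7]#[CH:2]>>COC(=O)C[C:7]1=[CH:2][C@@H:6]2CCC[N:9]2[O:1]1`

As drawn, from left to right, either reaction is a 1,3-dipolar cycloaddition of a nitrone to an alkyne.

The one change between the two structures is the group on C7 of the alkyne: an oxazole ring in the oxazol-2-yl member, and a methylene carbon carrying a methyl ester group in the (methoxycarbonyl)methyl member. The oxazole ring is joined to C7 through its carbon between the ring nitrogen and the ring oxygen. In both members the nitrone is the same five-membered ring, made of N9, C6 and three methylene carbons, with a double bond C6-N9, a positive formal charge on N9 and a negative one on O1, the oxygen attached to N9. The alkyne is terminal: C2 carries hydrogen, and C7 is its partner in the triple bond. Two bonds form, C6-C2 and O1-C7, and no bond breaks as drawn. C6-N9 drops to a single bond, and C2-C7 drops to a double bond. The varied group stands directly on C7, an atom that gains a bond. Each product is a neutral bicycle: a new five-membered ring of O1, C7, C2, C6 and N9 shares the C6-N9 bond with the ring of the nitrone.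

Both members' barriers are counted from the separated molecules; the geometries come from the gas phase for both media; the kind of energy and the level stay the same throughout: electronic energy, at B3LYP-D3(BJ)/def2-SVP; no lower barrier is named where the two lie within 1.0 kcal/mol. In the gas phase the calculation gives 6.2 kcal/mol for the oxazol-2-yl member and 4.1 kcal/mol for the (methoxycarbonyl)methyl member; the gap is 2.1 kcal/mol, and the lower barrier is the (methoxycarbonyl)methyl member's. In a conductor-like polarizable continuum model of acetonitrile the barrier is 8.1 kcal/mol for the oxazol-2-yl member and 9.8 kcal/mol for the (methoxycarbonyl)methyl member, a gap of 1.7 kcal/mol with the oxazol-2-yl member as the lower. Going from the gas phase to the conductor-like model of acetonitrile, the barrier of the oxazol-2-yl member moves by +1.9 kcal/mol, that of the (methoxycarbonyl)methyl member by +5.7 kcal/mol; taken as the (methoxycarbonyl)methyl member's barrier less the oxazol-2-yl member's, the gap is -2.1 kcal/mol in the gas phase and +1.7 kcal/mol in the conductor-like model of acetonitrile, a move of 3.8 kcal/mol. With 266 pairs of 274 reactions of this class counted, 4.0 kcal/mol is the median size of a barrier's move and 0.4 kcal/mol that of a gap's; eight of ten gaps move by 0.8 kcal/mol or less; of the 183 pairs whose gap is called in the gas phase, the order is kept in the conductor-like model of acetonitrile by 162, turned round by 1 and too close to call for 20; this pair is among those counted. Turning to a further pair of the class, what the gap is in the gas phase serves as the estimate in the conductor-like model of acetonitrile, and 0.8 kcal/mol is what eight of ten keep within; the barriers themselves move at least twice as far: 4.0 kcal/mol in the median against 0.4 kcal/mol; what is counted is how the change of medium carries through a pair, not the error of the continuum model. The gap of this pair moves by 3.8 kcal/mol, which lies beyond the 0.8 kcal/mol of eight in ten; and the order is turned round: the lower barrier is the (methoxycarbonyl)methyl member's in the gas phase and the oxazol-2-yl member's in the conductor-like model of acetonitrile.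

How often such an estimate holds was counted on some computed cases of the class; for further cases it may hold less often.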